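Let us start with what stands on the board, `FC(F)(F)c1cccc([C:1]2=[CH:9][CH:5]=[CH:7][C@H:8]2[SiH3:6])c1`. We have a five-membered carbon ring with two double bonds. C8 is the saturated ring carbon, and it carries the silyl group and one hydrogen. One neighbour of C8 is C1, which bears a phenyl ring with a trifluoromethyl group in the meta position. The other neighbour is C7, which bears only a hydrogen. C1 is double-bonded to C9, and C5 is double-bonded to C7.

We see a fork here, with the silyl group moving to either neighbour. On both branches Si6-C8 breaks. Path 1 ends at `FC(F)(F)c1cccc([C:1]2=[CH:8][C@H:7]([SiH3:6])[CH:5]=[CH:9]2)c1`. Here Si6-C7 forms, C8-C1 and C5-C9 rise to double bonds, and C7-C5 and C9-C1 drop to single bonds. Path 2 ends at `FC(F)(F)c1cccc([C:1]2([SiH3:6])[CH:9]=[CH:5][CH:7]=[CH:8]2)c1`. Here Si6-C1 forms, C8-C7 and C9-C5 rise to double bonds, and C1-C9 and C5-C7 drop to single bonds.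

What would the aryl group do to each branch? The forecaster reasoned that path 2 would bring the silicon onto a carbon that already bears the aryl ring. That transition state should set the silyl group in close contact with the ortho hydrogens of the aryl ring. On path 1 the silicon would arrive at a carbon that carries only a hydrogen. The forecaster argued that the aryl group on path 1 would stay on a trigonal diene carbon and remain conjugated with the ring. On path 2 the aryl carbon should pyramidalize and the aryl ring should twist out of conjugation as the new bond grows in. The forecaster expected that path 1 would have the lower barrier and that a clear gap would separate it from path 2.

Energies are given in electronic energy at ωB97M-V/def2-TZVP//B3LYP-D3(BJ)/def2-SVP in the gas phase, unless something else is named, and a barrier is counted from the reactant at its lowest located minimum. On the two barriers, the blind forecast that path 1 would have the lower barrier holds: the barrier in electronic energy above the reactant at its lowest located minimum at ωB97M-V/def2-TZVP//B3LYP-D3(BJ)/def2-SVP in the gas phase on path 2, 14.6 kcal/mol, is higher than that on path 1, 12.6 kcal/mol. The blind forecast of 3.5 kcal/mol for the gap by which path 1 would lie below the other, both barriers taken in electronic energy above the reactant at its lowest located minimum at ωB97M-V/def2-TZVP//B3LYP-D3(BJ)/def2-SVP in the gas phase, came out 1.5 kcal/mol too large, which counts as a hit.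

Now we put the two saddle points side by side. By bond order is meant the Wiberg bond order in the IAO basis, by charge the IAO charge, at B3LYP-D3(BJ)/def2-SVP. In the calculation, the transition state is central in both paths. Path 1 is favoured over path 2, of the paths computed, and the barrier in electronic energy above the reactant at its lowest located minimum at ωB97M-V/def2-TZVP//B3LYP-D3(BJ)/def2-SVP in the gas phase of path 2 lies 2.0 kcal/mol above that of path 1.

What do the two structures share, and where do they part? At these saddle points, the two paths are about the same in the mean share of their change in bond order that the two forming and breaking bonds have made, the charge on Si6, the charge on C8 and the synchronicity, all at the transition state. We turn to the receiving carbons, where C7 bears a hydrogen and C1 bears the aryl ring. The computed structures show a charge of -0.24 e on C7 at the transition state of path 1 beside a charge of -0.10 e on C1 at the transition state of path 2.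

Next we walk on to the two products on the board. The calculation finds that the reaction energy in electronic energy between the separate, relaxed molecules of the two sides at ωB97M-V/def2-TZVP//B3LYP-D3(BJ)/def2-SVP in the gas phase on path 1, 0.8 kcal/mol, is lower than that on path 2, 5.5 kcal/mol.

We end by going back to the same two saddle points with the functional that produced their geometries: the barrier in electronic energy above the reactant at its lowest located minimum at B3LYP-D3(BJ)/def2-SVP in the gas phase on path 2, 17.3 kcal/mol, is higher than that on path 1, 14.7 kcal/mol.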